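Question: for the ring closure `Clc1ccccc1[C:2]#[N+:5][O-:9].C[C:7](C)=[CH2:3]>>C[C:7]1(C)[C:2](c2ccccc2Cl)=[N:5][O:9][CH2:3]1`, how high is the barrier, and on which conventions does the quoted figure depend?

Read the structures as drawn. In `Clc1ccccc1[C:2]#[N+:5][O-:9]` the carbon C2 carries an aryl ring with a chloro substituent next to the point of attachment, and it is linked through N5 to the terminal oxygen O9, which bears the formal negative charge. In `C[C:7](C)=[CH2:3]` the carbon C7 holds two methyl groups, while C3 is a plain methylene end. C2-C7 forms and O9-C3 forms. The reacting atoms form a ring of five atoms at the saddle point. The product is `CC1(C)CON=C1c1ccccc1Cl`.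

The forecaster reasoned that two new sigma bonds are bought with two pi bonds, so that the step should release a great deal of electronic energy. It reasoned that additions of this type usually have low barriers with a hybrid functional. The alkyl groups on the alkene were expected to bring the barrier down somewhat, while the two methyl groups at C7 were expected to push it back up. The chloro substituent was thought to matter only slightly.

Now the conventions: barriers are counted from the separated molecules; unless something else is named they are given in electronic energy, in the gas phase, at ωB97M-V/def2-TZVP//B3LYP-D3(BJ)/def2-SVP. For the approach of the two reactants the calculation finds a 17.1 kcal/mol barrier in electronic energy above the separated molecules at ωB97M-V/def2-TZVP//B3LYP-D3(BJ)/def2-SVP in the gas phase. On the activation side, the blind forecast of 13.0 kcal/mol for the barrier in electronic energy above the separated molecules at ωB97M-V/def2-TZVP//B3LYP-D3(BJ)/def2-SVP in the gas phase came out 4.1 kcal/mol too low. The overall energy balance is a -45.3 kcal/mol reaction energy in electronic energy between the separate, relaxed molecules of the two sides at ωB97M-V/def2-TZVP//B3LYP-D3(BJ)/def2-SVP in the gas phase. The blind forecast of -45.0 kcal/mol for the reaction energy in electronic energy between the separate, relaxed molecules of the two sides at ωB97M-V/def2-TZVP//B3LYP-D3(BJ)/def2-SVP in the gas phase came out 0.3 kcal/mol too high, which counts as a hit.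

Next, the starting point of the count. The two reactants can meet in a complex ahead of the saddle point, and from that zero the same saddle point means a 22.8 kcal/mol barrier in electronic energy above the complex of the two partners at ωB97M-V/def2-TZVP//B3LYP-D3(BJ)/def2-SVP in the gas phase. At the level of the geometry itself, counted from the complex of the two partners the barrier in electronic energy at B3LYP-D3(BJ)/def2-SVP in the gas phase is 7.5 kcal/mol higher than counted from the separated molecules. Keep basis-set superposition in mind: with a double-zeta basis, partners that sit close use each other's basis functions, so the complex and the saddle point both come out a few kcal/mol too low relative to the separated molecules.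

Then the level of theory, on unchanged geometries: with the saddle point and the minima on both sides kept as optimised at B3LYP-D3(BJ)/def2-SVP, the barrier in electronic energy above the separated molecules in the gas phase comes to 12.7 kcal/mol at B3LYP-D3(BJ)/def2-SVP, 17.6 kcal/mol at M06-2X/6-311+G(d,p), 20.7 kcal/mol at M06-2X/def2-TZVP, 16.3 kcal/mol at ωB97X-D/def2-SVP and 17.1 kcal/mol at ωB97M-V/def2-TZVP. Expressed as shifts, in electronic energy in the gas phase, the change from B3LYP-D3(BJ)/def2-SVP to ωB97X-D/def2-SVP//B3LYP-D3(BJ)/def2-SVP raises the barrier, counted from the separated molecules, by 3.7 kcal/mol. Likewise, in electronic energy in the gas phase, the change from B3LYP-D3(BJ)/def2-SVP to M06-2X/6-311+G(d,p)//B3LYP-D3(BJ)/def2-SVP raises the barrier, counted from the separated molecules, by 4.9 kcal/mol. With the triple-zeta basis, in electronic energy in the gas phase, the change from B3LYP-D3(BJ)/def2-SVP to M06-2X/def2-TZVP//B3LYP-D3(BJ)/def2-SVP raises the barrier, counted from the separated molecules, by 8.0 kcal/mol.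

The medium closes the answer. For the one model of toluene, going from the gas phase to a conductor-like polarizable continuum model of toluene at B3LYP-D3(BJ)/def2-SVP, in electronic energy, moves the barrier, counted from the separated molecules, by 0.5 kcal/mol, which counts as about the same; for the other, going from the gas phase to the SMD (solvation model based on density) continuum model of toluene at B3LYP-D3(BJ)/def2-SVP, in electronic energy, raises the barrier, counted from the separated molecules, by 1.6 kcal/mol. For acetonitrile, going from the gas phase to a conductor-like polarizable continuum model of acetonitrile at B3LYP-D3(BJ)/def2-SVP, in electronic energy, moves the barrier, counted from the separated molecules, by 0.9 kcal/mol, which counts as about the same, and going from the gas phase to the SMD (solvation model based on density) continuum model of acetonitrile at B3LYP-D3(BJ)/def2-SVP, in electronic energy, raises the barrier, counted from the separated molecules, by 1.2 kcal/mol.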